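On the left of `C[Se@:5](=[O:7])[C:6](C)(C)[CH2:2]C1CCC1>>C[Se:5][OH:7].C[C:6](C)=[CH:2]C1CCC1`, selenium Se5 carries a methyl group and the oxygen O7, and its third partner is C6, a carbon with two methyl groups of its own. Next door to C6 stands C2, a methylene carbon that carries H2, a second hydrogen and a cyclobutyl ring. As drawn, from left to right, this step is a selenoxide syn elimination. The starting material is one neutral molecule, with Se5 drawn as a stereocentre and O7 drawn with a double bond to it. The right side has two molecules. The small one is `C[Se:5][OH:7]`, in which Se5 has its methyl group and O7, and O7 now carries the former H2. The other is the alkene `C[C:6](C)=[CH:2]C1CCC1`, with the cyclobutyl ring on C2 and the two methyl groups on C6. The new bond is H2-O7. Two bonds are gone: H2-C2 and C6-Se5. H2 passes from C2 to O7. C2-C6, single on the left, rises to a double bond. The link between selenium and oxygen is drawn single on the right, and selenium has no stereo mark there. C2 ends with one hydrogen, and C6 carries none on either side.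

Both levels are run on one set of geometries, from B3LYP-D3(BJ)/def2-SVP; the energies are electronic, in the gas phase; a reaction energy is the difference between the separate, relaxed molecules of the two sides. From M06-2X/def2-TZVP to ωB97M-V/def2-TZVP this step's reaction energy goes from 0.7 kcal/mol to 1.3 kcal/mol: the reaction energy shifts by +0.6 kcal/mol. Within the class, over 99 counted steps, the median shift is +1.0 kcal/mol and eight of ten fall between +0.6 kcal/mol and +1.4 kcal/mol; among those counted, this step lies at the lower end of that span. As to a further step of the class, the reaction energy at ωB97M-V/def2-TZVP is estimated as the one at M06-2X/def2-TZVP plus 1.0 kcal/mol, usually to within 0.4 kcal/mol, that span's farthest reach from its median; the margin is on the shift between the two levels alone, not on how accurate either level is. This step by the rule: 0.7 kcal/mol plus 1.0 kcal/mol comes to 1.7 kcal/mol, against 1.3 kcal/mol at ωB97M-V/def2-TZVP, a gap of 0.4 kcal/mol, inside the margin.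

How often such an estimate holds was counted on some computed cases of the class; for further cases it may hold less often.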